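`C[C:8]1=[CH:5][CH2:2][CH2:1][CH2:6][C:4]1=O`

Look at the ring of atoms in which the bonds change, and walk round it with me: C6, C1, C2, C5, C8, C4, and back to C6. In the calculation these reacting atoms form a ring of six at the saddle point. The starting material is `C[C:8]1=[CH:5][CH2:2][CH2:1][CH2:6][C:4]1=O`. It carries a methyl group on C8 and an oxygen atom, doubly bonded, on C4.

What has to happen for the products to appear? Read them off: `[CH2:6]=[CH2:1]` and `C[C:8](=[C:4]=O)[CH:5]=[CH2:2]`. C6-C4 breaks, and C1-C2 breaks. That frees the two methylene carbons C6 and C1 as a molecule of their own, and C6-C1 rises to a double bond. What is left behind? A chain of four carbons. C2-C5 rises to a double bond, C8-C5 drops to a single bond, and C4-C8 rises to a double bond, so that C4 now holds two double bonds, one to C8 and one to its oxygen atom.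

Two single bonds are given up, and the remaining four bonds of the set change their order. How high is the barrier for that? And how does the answer depend on the level at which you ask? You need a convention before any energy can be quoted, and it also tells you where the geometries come from: barriers are counted from the minimum at the reactant end of the path; unless something else is named they are given in electronic energy, in the gas phase, at B3LYP-D3(BJ)/def2-SVP.

Start with the level at which the structures were optimised. There the step has a 74.0 kcal/mol barrier in electronic energy above the minimum at the reactant end of the path at B3LYP-D3(BJ)/def2-SVP in the gas phase. The products then lie at a 56.9 kcal/mol reaction energy in electronic energy between the minima at the two ends of the path at B3LYP-D3(BJ)/def2-SVP in the gas phase.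

Now take away only the dispersion correction from the name and keep the structures. What do you get? The single points yield a 75.0 kcal/mol barrier in electronic energy above the minimum at the reactant end of the path at B3LYP/def2-SVP//B3LYP-D3(BJ)/def2-SVP in the gas phase. As for the shift, set against B3LYP-D3(BJ)/def2-SVP, B3LYP/def2-SVP//B3LYP-D3(BJ)/def2-SVP moves the barrier, counted from the minimum at the reactant end of the path, by 1.0 kcal/mol, which counts as about the same, both in electronic energy in the gas phase. For the products you read a 54.8 kcal/mol reaction energy in electronic energy between the minima at the two ends of the path at B3LYP/def2-SVP//B3LYP-D3(BJ)/def2-SVP in the gas phase.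

Next comes the third level, again as single points on the same structures. Here the calculation finds a 76.9 kcal/mol barrier in electronic energy above the minimum at the reactant end of the path at M06-2X/def2-TZVP//B3LYP-D3(BJ)/def2-SVP in the gas phase, and beside it a 54.9 kcal/mol reaction energy in electronic energy between the minima at the two ends of the path at M06-2X/def2-TZVP//B3LYP-D3(BJ)/def2-SVP in the gas phase. Which way does this shift go, and by how much? Set against B3LYP-D3(BJ)/def2-SVP, M06-2X/def2-TZVP//B3LYP-D3(BJ)/def2-SVP raises the barrier, counted from the minimum at the reactant end of the path, by 2.8 kcal/mol, both in electronic energy in the gas phase.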